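In `C[C:2]1(C)[O:3][CH:6]=[C:4]1c1cccc(Cl)c1>>C[C:2](C)=[C:4](c1cccc(Cl)c1)[CH:6]=[O:3]`, two methyl groups sit on C2, a chlorophenyl group sits on C4, and C6 carries one hydrogen. O3 joins C2 to C6, and C6 is double-bonded to C4. The reactant holds a four-membered ring.

Reading across the arrow, O3-C2 breaks. O3-C6 rises to a double bond, C4-C2 rises to a double bond, and C6-C4 drops to a single bond. The step drawn here, read from left to right, is a four-electron ring opening of a 2H-oxete.

How high is the pass between these two structures, and does its height stay one number once the kind of energy, the method and the medium are varied? The setting, unless another is named: electronic energy, ωB97M-V/def2-TZVP//B3LYP-D3(BJ)/def2-SVP, the gas phase, with a barrier measured from the reactant at its lowest located minimum. The step has a barrier of 28.0 kcal/mol above the reactant at its lowest located minimum, in electronic energy at ωB97M-V/def2-TZVP//B3LYP-D3(BJ)/def2-SVP in the gas phase.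

What do the nuclear motions do to that figure? Zero-point energy is the first term to enter, and the step then has a barrier of 26.2 kcal/mol above the reactant at its lowest located minimum, in electronic energy with zero-point energy at ωB97M-V/def2-TZVP//B3LYP-D3(BJ)/def2-SVP in the gas phase. Enthalpy is the next term, with a barrier of 26.2 kcal/mol above the reactant at its lowest located minimum, in enthalpy at ωB97M-V/def2-TZVP//B3LYP-D3(BJ)/def2-SVP in the gas phase.

The free energy of activation is the difference in free energy between the saddle point and the reactant at a given temperature and standard state. The step has a barrier of 26.1 kcal/mol above the reactant at its lowest located minimum, in free energy (harmonic, 1 atm) at ωB97M-V/def2-TZVP//B3LYP-D3(BJ)/def2-SVP in the gas phase.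

How does the treatment of the low modes bear on this? The alternative treatment gives a barrier of 26.1 kcal/mol above the reactant at its lowest located minimum, in free energy (low modes after Grimme, 1 atm) at ωB97M-V/def2-TZVP//B3LYP-D3(BJ)/def2-SVP in the gas phase. And the standard state? Its turn comes last, with a barrier of 26.1 kcal/mol above the reactant at its lowest located minimum, in free energy (harmonic, 1 M) at ωB97M-V/def2-TZVP//B3LYP-D3(BJ)/def2-SVP in the gas phase. Both choices made at once give a barrier of 26.1 kcal/mol above the reactant at its lowest located minimum, in free energy (low modes after Grimme, 1 M) at ωB97M-V/def2-TZVP//B3LYP-D3(BJ)/def2-SVP in the gas phase.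

Now hold the geometries still and change the electronic method alone. What does each method give? On the geometries optimised at B3LYP-D3(BJ)/def2-SVP, the saddle point's and those of the minima on both sides, the barrier in electronic energy above the reactant at its lowest located minimum in the gas phase comes to 24.3 kcal/mol at B3LYP-D3(BJ)/def2-SVP, 22.5 kcal/mol at B3LYP-D3(BJ)/def2-TZVP, 28.1 kcal/mol at PBE0-D3(BJ)/def2-SVP, 27.6 kcal/mol at ωB97X-D/6-311+G(d,p) and 28.0 kcal/mol at ωB97M-V/def2-TZVP.

Each of these can be set against the level that produced the geometries. From B3LYP-D3(BJ)/def2-SVP to B3LYP-D3(BJ)/def2-TZVP//B3LYP-D3(BJ)/def2-SVP the barrier, counted from the reactant at its lowest located minimum, falls by 1.8 kcal/mol; both barriers are in electronic energy in the gas phase. From B3LYP-D3(BJ)/def2-SVP to PBE0-D3(BJ)/def2-SVP//B3LYP-D3(BJ)/def2-SVP the barrier, counted from the reactant at its lowest located minimum, rises by 3.8 kcal/mol; both barriers are in electronic energy in the gas phase. From B3LYP-D3(BJ)/def2-SVP to ωB97X-D/6-311+G(d,p)//B3LYP-D3(BJ)/def2-SVP the barrier, counted from the reactant at its lowest located minimum, rises by 3.3 kcal/mol; both barriers are in electronic energy in the gas phase.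

What does a continuum around the molecule do to the barrier? Two of the models describe the same solvent. At B3LYP-D3(BJ)/def2-SVP, in electronic energy, a conductor-like polarizable continuum model of acetonitrile in place of the gas phase lowers the barrier, counted from the reactant at its lowest located minimum, by 2.1 kcal/mol. At B3LYP-D3(BJ)/def2-SVP, in electronic energy, the SMD (solvation model based on density) continuum model of acetonitrile in place of the gas phase lowers the barrier, counted from the reactant at its lowest located minimum, by 2.0 kcal/mol. A model of a second solvent stands beside them. At B3LYP-D3(BJ)/def2-SVP, in electronic energy, a conductor-like polarizable continuum model of toluene in place of the gas phase lowers the barrier, counted from the reactant at its lowest located minimum, by 1.1 kcal/mol.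

Where does the step lead? Its product is `CC(C)=C(C=O)c1cccc(Cl)c1`. The step shows a -18.8 kcal/mol reaction energy between the minima at the two ends of the path, in electronic energy at B3LYP-D3(BJ)/def2-SVP in the gas phase. It also has a -16.4 kcal/mol reaction energy between the minima at the two ends of the path, in electronic energy at ωB97M-V/def2-TZVP//B3LYP-D3(BJ)/def2-SVP in the gas phase.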